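The parent reactant, `C/[N:4]=[C:1](\C)[O:5][c:3]1ccccc1`, has a methyl group on N4, a methyl group on C1, and a phenyl ring joined through its carbon C3 to O5. C1 stands between N4 and O5, with a double bond drawn to N4. The product, `C[C:1](=[O:5])[N:4](C)[c:3]1ccccc1`, has the ring on N4 and a double bond drawn from C1 to O5. Read across the arrow, the ring moves from O5 to N4: C3-N4 forms and C3-O5 breaks, while C1-N4 drops to a single bond and O5-C1 rises to a double bond. The second member, `C/[N:4]=[C:1](\C)[O:5][c:3]1ccc(C=O)cc1`, differs in one place: a formyl group stands on the ring, para to C3. That position is on no atom that gains or loses a bond, and next to none.

From these structures the forecaster reasoned that the barrier would depend on how well the ring accepts electron density from N4 as the new bond forms. It reasoned that negative charge would spread into the ring at the transition state. The forecaster argued that a formyl group in that position should stabilise this charge, whereas a plain phenyl ring should offer no such help. The forecaster expected a clearly lower barrier for the formyl member, and it guessed a figure for the gap.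

Energies are given in electronic energy at ωB97M-V/def2-TZVP//B3LYP-D3(BJ)/def2-SVP in the gas phase, unless something else is named, and a barrier is counted from the reactant at its lowest located minimum. The blind forecast that the formyl member would have the lower barrier holds: the barrier in electronic energy above the reactant at its lowest located minimum at ωB97M-V/def2-TZVP//B3LYP-D3(BJ)/def2-SVP in the gas phase for the hydrogen member, 41.1 kcal/mol, is higher than that for the formyl member, 36.2 kcal/mol. On the size of the gap, the blind forecast of 5.0 kcal/mol for the gap by which the formyl member would lie below the other, both barriers taken in electronic energy above the reactant at its lowest located minimum at ωB97M-V/def2-TZVP//B3LYP-D3(BJ)/def2-SVP in the gas phase, came out 0.1 kcal/mol too large, which counts as a hit. In the calculated energies, the barrier in electronic energy above the reactant at its lowest located minimum at ωB97M-V/def2-TZVP//B3LYP-D3(BJ)/def2-SVP in the gas phase of the formyl member lies 4.9 kcal/mol below that of the hydrogen member.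

What differs at the two transition states? The ring bearing the formyl group is bonded through C3, and C3 is the atom at which the forming and the breaking bond meet. The incoming nitrogen is the place to begin. C3-N4 at the transition state of the formyl member, 1.77 Å, is shorter than that bond at the transition state of the hydrogen member, 1.83 Å. At the oxygen end, C3-O5 at the transition state of the formyl member, 1.63 Å, is shorter than that bond at the transition state of the hydrogen member, 1.71 Å.

How far have the two bonds come in bond order? The bond orders are of Wiberg's kind, in the IAO basis, at B3LYP-D3(BJ)/def2-SVP. The mean share of their change in bond order that the two forming and breaking bonds have made at the transition state of the hydrogen member, 46%, and that at the transition state of the formyl member, 44%, are about the same. The next question is how evenly the two bonds change. The synchronicity at the transition state of the formyl member, 0.83, is smaller than that at the transition state of the hydrogen member, 0.92. At the transition state of the formyl member, C3-O5 is less advanced than C3-N4. Where each saddle point stands along the path is a separate question. The transition state is central in both members. On the product side, the reaction energy in electronic energy between the separate, relaxed molecules of the two sides at ωB97M-V/def2-TZVP//B3LYP-D3(BJ)/def2-SVP in the gas phase for the formyl member, -18.8 kcal/mol, is higher than that for the hydrogen member, -20.1 kcal/mol. The geometries come with energies of their own: the barrier in electronic energy above the reactant at its lowest located minimum at B3LYP-D3(BJ)/def2-SVP in the gas phase for the hydrogen member, 40.8 kcal/mol, is higher than that for the formyl member, 36.2 kcal/mol.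

Does the C3-O5 distance at the transition state go along with the barrier here?

In this pair the lower barrier in electronic energy above the reactant at its lowest located minimum at ωB97M-V/def2-TZVP//B3LYP-D3(BJ)/def2-SVP in the gas phase goes with the shorter C3-O5 distance at the transition state.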